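`COC[N:1]=[N+:7]=[N-:9].c1coc([C:2]#[CH:5])n1>>COC[n:1]1[n:7][n:9][c:2](-c2ncco2)[cH:5]1`

`CC[N:1]=[N+:7]=[N-:9].c1coc([C:2]#[CH:5])n1>>CC[n:1]1[n:7][n:9][c:2](-c2ncco2)[cH:5]1`

One class holds both reactions shown: taken from left to right as drawn, either one is a 1,3-dipolar cycloaddition of an azide to an alkyne.

In the methoxymethyl member and the ethyl member alike, the left-hand side holds the same alkyne, whose C2 carries an oxazole ring and whose C5 carries a hydrogen, beside an azide chain of N1, N7 and N9. The right-hand side of each member is a single molecule with a ring of five atoms, running N1, N7, N9, C2, C5. Two bonds stand there that the left-hand side lacks: N1-C5 and N9-C2. The azide chain is thus tied at both ends to the alkyne carbons, N1 to the carbon with the hydrogen and N9 to the carbon with the oxazole ring. Gone are the triple bond between C5 and C2 and the formal charges on N7 and N9; the pairs C5-C2, N1-N7 and N7-N9 stay bonded as neighbours in the new ring. The one group that is changed sits directly on N1, an atom whose bonds change. In the methoxymethyl member, the methylene carbon on N1 carries an oxygen bearing a methyl group; in the ethyl member, that carbon carries a methyl group directly. On the left-hand side, this group stands on the azide end; on the right-hand side, it stands on the ring nitrogen between N7 and C5.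

Reactants and products keep their gas-phase structures, and the solvent model is applied to these in a single-point calculation; only the medium changes; the reaction energies stay electronic and at B3LYP-D3(BJ)/def2-SVP; reaction energies are ranked with their signs, the more negative being the lower, and not ranked at 1.0 kcal/mol or less apart; both reaction energies are defined alike: the difference between the separate, relaxed molecules of the two sides, with the left-hand side subtracted. The methoxymethyl member has a reaction energy of -77.5 kcal/mol in the gas phase, the ethyl member one of -78.4 kcal/mol; with a difference of 0.9 kcal/mol no lower member is named. Taken in a conductor-like polarizable continuum model of toluene, the reaction energy is -78.0 kcal/mol in the methoxymethyl member's case and -79.3 kcal/mol in the ethyl member's, so that the ethyl member lies 1.3 kcal/mol lower. On paper, the ethyl member's reaction forwards and the methoxymethyl member's backwards add up to an exchange, whose energy is the ethyl member's reaction energy less the methoxymethyl member's. The step from the gas phase to the conductor-like model of toluene changes the reaction energy of the methoxymethyl member by -0.5 kcal/mol and that of the ethyl member by -0.9 kcal/mol; the difference was -0.9 kcal/mol and becomes -1.3 kcal/mol: a change of 0.4 kcal/mol. For 420 counted pairs from 327 reactions of the class, by size, reaction energies shift by 0.6 kcal/mol in the median and differences change by 0.2 kcal/mol; eight in ten differences change by no more than 0.6 kcal/mol; a lower member can be named in the gas phase in 264 pairs: in the conductor-like model of toluene the same member is lower in 237, the other in none, and the call is too close in 27; the pairs counted for the class include this pair. If a further pair from the class is to be judged, estimate the difference in the conductor-like model of toluene by the one in the gas phase; eight times out of ten the two lie within 0.6 kcal/mol; the lower member stays the lower in 237 of 264 pairs that can be ranked; single reaction energies are shifted at least twice as much, 0.6 kcal/mol against 0.2 kcal/mol in the median; agreement between the two settings is counted; the accuracy of the continuum model is a separate matter. Carried over unchanged, this pair's difference would be off by 0.4 kcal/mol, within the 0.6 kcal/mol allowed; no ranking can be given in the gas phase; in the conductor-like model of toluene the ethyl member is the lower.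

How often such an estimate holds was counted on some computed cases of the class; for further cases it may hold less often.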